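Bonds to be made and changed are named here by the atom labels of the reaction as drawn, `CC[C:5]1=[CH:4][CH:8]=[CH:7]C1.N#C[C:9]#[C:1]C#N>>CC[C@@:5]12C[C@@H:7]([CH:8]=[CH:4]1)[C:1](C#N)=[C:9]2C#N`. As drawn, from left to right, this step is a Diels-Alder reaction with an alkyne as the dienophile. The left-hand molecule is a five-membered carbocycle. Its ring runs through C5, C4, C8 and C7 and closes through one unlabelled methylene carbon that links C7 back to C5. The ring holds two double bonds, C5-C4 and C8-C7, joined by the single bond C4-C8, and these four carbons make up the diene. C5 bears an ethyl group and no hydrogen, whereas C4, C8 and C7 each bear one hydrogen. The two ends of the diene, C5 and C7, therefore differ as drawn. The right-hand molecule is a chain of four carbons with a nitrogen at each end. Its central triple bond, C9-C1, is the reacting unit, and each of these two carbons bears one cyano group and nothing else. Two bonds form: C5-C9 and C7-C1. C4-C8 rises to a double bond. C5-C4 drops to a single bond, and C8-C7 drops to a single bond as well. C9-C1 drops to a double bond. The ethyl group, the methylene carbon and both cyano groups keep their own bonds. The product is bicyclic: a new six-membered ring of C5, C9, C1, C7, C8 and C4 is bridged across C5 and C7 by the methylene carbon. C5 now bears the ethyl group and no hydrogen at a carbon with four carbon neighbours, C7 keeps its one hydrogen, and the new double bond C9-C1 carries a cyano group at each end. In this class two molecules meet at the saddle point; level, geometries and harmonic frequencies: B3LYP-D3(BJ)/def2-SVP, gas phase; both barriers count from the separated molecules. Zero-point energy is what a molecule's vibrations keep at absolute zero; a barrier takes in its change from starting point to saddle point. A correction of +1.2 kcal/mol leads from 4.3 kcal/mol in electronic energy to 5.5 kcal/mol with zero-point energy. Over 78 counted reactions of the class: a median of +1.0 kcal/mol, +0.6 kcal/mol to +1.2 kcal/mol for four in five. A margin of 0.4 kcal/mol around the electronic barrier plus 1.0 kcal/mol took in at least four in five of these reactions: keep it for a further reaction. Here: 4.3 kcal/mol plus 1.0 kcal/mol makes 5.3 kcal/mol, against 5.5 kcal/mol computed: 0.2 kcal/mol apart, inside the margin.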